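`C/[CH:10]=[CH:1]/CO.Fc1c(F)c(F)c([C:6](=[O:5])[O:2][OH:8])c(F)c1F>>C[C@H:10]1[C@H:1](CO)[O:8]1.Fc1c(F)c(F)c([C:6]([OH:5])=[O:2])c(F)c1F`

`C/[CH:10]=[CH:1]/C.Fc1c(F)c(F)c([C:6](=[O:5])[O:2][OH:8])c(F)c1F>>C[C@@H:10]1[C@@H:1](C)[O:8]1.Fc1c(F)c(F)c([C:6]([OH:5])=[O:2])c(F)c1F`

As drawn, from left to right, either reaction is an epoxidation of an alkene by a peracid (the Prilezhaev reaction).

The peracid is the same in both reactions: a benzene ring with five fluorine atoms carries C6, which holds a double bond to O5 and a single bond to O2, and O2 is joined to O8, which bears H8. The alkene is a four-carbon chain with the double bond C10-C1 at its centre, and C10 carries a methyl group in both reactions. O8 passes from the peracid to the alkene: the C10-O8 and C1-O8 bonds form, the O8-O2 and O8-H8 bonds break, and H8 ends up on O5 through a new H8-O5 bond. C10-C1 drops to a single bond, C6-O5 drops to a single bond, and O2-C6 rises to a double bond. The one group that differs stands on C1, an atom that gains a bond to O8. In the hydroxymethyl member, C1 carries a carbon bearing a hydroxyl group; in the methyl member, C1 carries a methyl group. The hydroxyl oxygen of the hydroxymethyl member lies two bonds from C1 and takes part in none of the bond changes. Each reaction gives an epoxide, with C10, C1 and O8 as its ring atoms. Each epoxide holds a three-membered ring of two carbons and one oxygen. The second product is the same in both reactions: pentafluorobenzoic acid, with O2 as its carbonyl oxygen and O5 as its hydroxyl oxygen, bearing H8.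

The geometries come from B3LYP-D3(BJ)/def2-SVP for both levels; which barrier is the lower is said only for gaps over 1.0 kcal/mol; for either member a barrier is the height above the separated molecules; the barriers are given in electronic energy, in the gas phase.

The hydroxymethyl member comes to a barrier of 17.7 kcal/mol at M06-2X/def2-TZVP, the methyl member to one of 21.0 kcal/mol: the two lie 3.3 kcal/mol apart, and the hydroxymethyl member has the lower barrier.

At ωB97M-V/def2-TZVP, the hydroxymethyl member has a barrier of 14.0 kcal/mol and the methyl member one of 17.0 kcal/mol, a gap of 3.0 kcal/mol with the hydroxymethyl member as the lower.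

The change from M06-2X/def2-TZVP to ωB97M-V/def2-TZVP moves the hydroxymethyl member's barrier by -3.7 kcal/mol and the methyl member's by -4.0 kcal/mol; taken as the methyl member's barrier less the hydroxymethyl member's, the gap is +3.3 kcal/mol at M06-2X/def2-TZVP and +3.0 kcal/mol at ωB97M-V/def2-TZVP, a move of 0.3 kcal/mol.

Across 570 counted pairs of 412 reactions in this class, the same change of level moves a barrier by 4.1 kcal/mol in the median and a pair's gap by 0.2 kcal/mol, sizes without sign; eight of ten gaps move by 0.5 kcal/mol or less; among the 443 pairs with a called gap at M06-2X/def2-TZVP the order is the same at ωB97M-V/def2-TZVP for 422, the other way round for none and too close to call for 21; the count takes in this pair too.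

Where a further pair of the class comes in, the estimate of the gap at ωB97M-V/def2-TZVP is the gap at M06-2X/def2-TZVP, to within 0.5 kcal/mol in eight cases of ten; the barriers themselves move at least twice as far: 4.1 kcal/mol in the median against 0.2 kcal/mol; the 0.5 kcal/mol comes from the spread of the gaps' moves and says nothing of the error of either level.

With 0.3 kcal/mol, the move of this pair's gap lies within the allowance of 0.5 kcal/mol; the hydroxymethyl member has the lower barrier at M06-2X/def2-TZVP and at ωB97M-V/def2-TZVP alike: the order holds.

How often such an estimate holds was counted on some computed cases of the class; for further cases it may hold less often.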